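I start with the ring of atoms in which the bonds change, and I need the drawing for that: `C/[N+:2]([O-:7])=[CH:5]/C1CC1.C[C:1](C(F)F)=[CH2:4]>>C[N:2]1[O:7][CH2:4][C@:1](C)(C(F)F)[C@H:5]1C1CC1`. At the saddle point the reacting atoms C5, N2, O7, C4 and C1 form a ring of five atoms, and the shape is exo. Endo and exo go by the alkene's methyl group here, and not by its difluoromethyl group. Now I read the partners one at a time. In `C/[N+:2]([O-:7])=[CH:5]/C1CC1`, N2 carries a methyl group and a positive formal charge. O7 sits on N2 with a negative formal charge. C5 is double-bonded to N2 and bears the three-membered carbon ring. In `C[C:1](C(F)F)=[CH2:4]`, C1 bears a methyl group and a difluoromethyl group, and C1 is double-bonded to the methylene end C4.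

Two new bonds form. C5-C1 forms. O7-C4 forms. C5-N2 drops to a single bond, and C1-C4 drops to a single bond. The step drawn here, read from left to right, is a 1,3-dipolar cycloaddition of a nitrone to an alkene.

I fix the structures now. The saddle point and the minima on both sides were optimised at B3LYP-D3(BJ)/def2-SVP, in the gas phase. Each other level is a single point on those structures. So I have three questions. How high is the barrier at the level of the optimisation? What is the reaction energy there? How far do both numbers differ at the other levels?

For the energies, the level is B3LYP-D3(BJ)/def2-SVP in the gas phase, the energies are given in electronic energy and a barrier is counted from the separated molecules, unless something else is named. The saddle point stands at a barrier that comes to 10.3 kcal/mol in electronic energy above the separated molecules at B3LYP-D3(BJ)/def2-SVP in the gas phase. The step as a whole has a reaction energy of -30.6 kcal/mol in electronic energy between the separate, relaxed molecules of the two sides at B3LYP-D3(BJ)/def2-SVP in the gas phase.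

I take the same basis set with the dispersion term removed, B3LYP/def2-SVP. This single point gives a barrier that comes to 21.0 kcal/mol in electronic energy above the separated molecules at B3LYP/def2-SVP//B3LYP-D3(BJ)/def2-SVP in the gas phase. For the two sides I get a reaction energy of -21.0 kcal/mol in electronic energy between the separate, relaxed molecules of the two sides at B3LYP/def2-SVP//B3LYP-D3(BJ)/def2-SVP in the gas phase. I can now name that term's share directly. At B3LYP-D3(BJ)/def2-SVP, in electronic energy, the D3(BJ) dispersion term lowers the barrier, counted from the separated molecules, by 10.7 kcal/mol.

Next I change the functional and keep the basis set, which brings me to ωB97X-D/def2-SVP. Here the saddle point has a barrier that comes to 11.9 kcal/mol in electronic energy above the separated molecules at ωB97X-D/def2-SVP//B3LYP-D3(BJ)/def2-SVP in the gas phase. The two sides are separated by a reaction energy of -38.1 kcal/mol in electronic energy between the separate, relaxed molecules of the two sides at ωB97X-D/def2-SVP//B3LYP-D3(BJ)/def2-SVP in the gas phase. I set this beside the level of the optimisation. With B3LYP-D3(BJ)/def2-SVP as the reference, ωB97X-D/def2-SVP//B3LYP-D3(BJ)/def2-SVP gives a barrier, counted from the separated molecules, that is 1.6 kcal/mol higher, in electronic energy in the gas phase.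

One level remains, with the same functional and another basis set: ωB97X-D/6-311+G(d,p). This single point yields a barrier that comes to 16.0 kcal/mol in electronic energy above the separated molecules at ωB97X-D/6-311+G(d,p)//B3LYP-D3(BJ)/def2-SVP in the gas phase. For the whole step it yields a reaction energy of -31.9 kcal/mol in electronic energy between the separate, relaxed molecules of the two sides at ωB97X-D/6-311+G(d,p)//B3LYP-D3(BJ)/def2-SVP in the gas phase. I make the same check once more. With B3LYP-D3(BJ)/def2-SVP as the reference, ωB97X-D/6-311+G(d,p)//B3LYP-D3(BJ)/def2-SVP gives a barrier, counted from the separated molecules, that is 5.7 kcal/mol higher, in electronic energy in the gas phase.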